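`C[C:1](=[O:5])[C@@H:7](C1CC1)[Si:6](C)(C)C`

I have to make Si6-O5 and break Si6-C7. Those are the two drawn changes at silicon, and I want to see what surrounds them. I write the step down: `C[C:1](=[O:5])[C@@H:7](C1CC1)[Si:6](C)(C)C>>C/[C:1]([O:5][Si:6](C)(C)C)=[CH:7]/C1CC1`. As drawn, from left to right, this step is a 1,3-shift of a silyl group from carbon to oxygen.

I read the left side atom by atom. Si6 carries three methyl groups and is bonded to C7. C7 carries a hydrogen and a cyclopropyl ring, and it is bonded to C1. C1 carries a methyl group and is double-bonded to O5. So C1 stands between C7 and O5. Si6 is bonded to C7 on the left and to O5 on the right. The molecule has one ring of three carbons, and that ring is drawn intact on both sides.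

Now the right side. Si6 stands on O5, and its three methyl groups travel with it. C7 still carries its hydrogen and its ring. The methyl group on C1 keeps its place. C7-C1 rises to a double bond. C1-O5 drops to a single bond. The atoms C7, C1 and O5 stay linked in the same sequence on both sides. I have the bookkeeping now.

I fix my terms next. Barriers are counted from the minimum at the reactant end of the path; unless something else is named they are given in electronic energy, in the gas phase, at B3LYP-D3(BJ)/def2-SVP. By bond order is meant the Wiberg bond order in the IAO basis, by charge the IAO charge.

I follow Si6 along the path. I watch its two distances, Si6-O5 and Si6-C7, each with its bond order. 2% into the stretch of the path in which the bonds change, the electronic energy at B3LYP-D3(BJ)/def2-SVP in the gas phase stands at 14.5 kcal/mol above the minimum at the reactant end of the path; Si6-O5 is 2.54 Å long (bond order 0.06), Si6-C7 is 1.97 Å long (0.75).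

Where does the transition state lie? The transition state comes at 50% of the stretch of the path in which the bonds change.

I stay with Si6-O5 and Si6-C7 at that point. 50% into the stretch of the path in which the bonds change, the electronic energy at B3LYP-D3(BJ)/def2-SVP in the gas phase stands at 37.7 kcal/mol above the minimum at the reactant end of the path; Si6-O5 is 2.01 Å long (bond order 0.36), Si6-C7 is 2.32 Å long (0.34).

How high is this point over the reactant end? The calculation gives a 37.7 kcal/mol barrier in electronic energy above the minimum at the reactant end of the path at B3LYP-D3(BJ)/def2-SVP in the gas phase. Beside it I place a 34.2 kcal/mol barrier in electronic energy above the minimum at the reactant end of the path at ωB97M-V/def2-TZVP//B3LYP-D3(BJ)/def2-SVP in the gas phase.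

How far have the two bonds gone at the transition state, judged by their bond orders? The two forming and breaking bonds have made 52% of their change in bond order at the transition state, on average: by that measure (under 40% early, over 60% late) it is central; where it lies on the way, in per cent of the stretch, is another measure. The path has a single stage.

The point at 50% of the stretch of the path in which the bonds change is not the path's end: its energy stands 47.7 kcal/mol above the minimum at the product end of the path. The step comes out with a -10.0 kcal/mol reaction energy in electronic energy between the minima at the two ends of the path at B3LYP-D3(BJ)/def2-SVP in the gas phase.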